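Bonds to track in `CC(C)(C)[n:4]1[n:6][cH:3][n:9][n:5]1>>CC(C)(C)[N-:4][N+:6]#[CH:3].[N:9]#[N:5]`: two bonds break, C3-N9 and N4-N5, and no atoms that start apart end up joined.

The reactant is a five-membered ring of four nitrogens and one carbon: N4, N6, C3, N9 and N5 in turn, with N5 bonded back to N4. The tert-butyl group sits on N4, and the one ring hydrogen sits on C3. Both bonds that break are in the ring, on either side of the N5-N9 unit. Cut the ring at those two places and it falls into two fragments. N5 and N9 leave as `[N:9]#[N:5]`. N4, N6 and C3 stay as the open chain `[CH:3]#[N+:6][N-:4]C(C)(C)C`, with the tert-butyl group still on N4, a negative formal charge on N4 and a positive one on N6. C3-N6 is drawn as a triple bond in that chain, and N5-N9 as a triple bond in the small molecule.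

The step drawn here, read from left to right, is a loss of dinitrogen from a 2-substituted tetrazole to a nitrile imine.

The saddle point and the minima on both sides were optimised at B3LYP-D3(BJ)/def2-SVP; each other level below is a single point on those geometries. Open questions for later me: how high is the saddle point of this step, how far does that number differ from level to level, and what does the reaction energy look like across the same levels?

Convention for these notes: here the level is B3LYP-D3(BJ)/def2-SVP in the gas phase, energies are told in electronic energy and a barrier is measured from the reactant at its lowest located minimum, save where something else is named.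

Shifts come first, then the barriers themselves, one functional at a time. Functional and basis set both differ from the geometry's own level in the first case: with B3LYP-D3(BJ)/def2-SVP as the reference, M06-2X/6-31G(d)//B3LYP-D3(BJ)/def2-SVP gives a barrier, counted from the reactant at its lowest located minimum, that is 9.1 kcal/mol higher, in electronic energy in the gas phase. Now a different functional on the basis set of the geometry's own level: with B3LYP-D3(BJ)/def2-SVP as the reference, PBE0-D3(BJ)/def2-SVP//B3LYP-D3(BJ)/def2-SVP gives a barrier, counted from the reactant at its lowest located minimum, that is 9.1 kcal/mol higher, in electronic energy in the gas phase. Then that functional again, with the other basis set: with B3LYP-D3(BJ)/def2-SVP as the reference, PBE0-D3(BJ)/def2-TZVP//B3LYP-D3(BJ)/def2-SVP gives a barrier, counted from the reactant at its lowest located minimum, that is 6.2 kcal/mol higher, in electronic energy in the gas phase.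

Now the barriers, in the same order, with the geometry's own level at the head. The step costs a barrier of 45.5 kcal/mol in electronic energy above the reactant at its lowest located minimum at B3LYP-D3(BJ)/def2-SVP in the gas phase. The first single point has a barrier of 54.6 kcal/mol in electronic energy above the reactant at its lowest located minimum at M06-2X/6-31G(d)//B3LYP-D3(BJ)/def2-SVP in the gas phase. The next one comes to a barrier of 54.6 kcal/mol in electronic energy above the reactant at its lowest located minimum at PBE0-D3(BJ)/def2-SVP//B3LYP-D3(BJ)/def2-SVP in the gas phase. The remaining one gives a barrier of 51.7 kcal/mol in electronic energy above the reactant at its lowest located minimum at PBE0-D3(BJ)/def2-TZVP//B3LYP-D3(BJ)/def2-SVP in the gas phase.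

Now the other end of the step, the ring against the chain and dinitrogen as separate molecules. Starting again from the geometry's own level, the step has a 26.6 kcal/mol reaction energy in electronic energy between the separate, relaxed molecules of the two sides at B3LYP-D3(BJ)/def2-SVP in the gas phase. The first single point brings a 31.4 kcal/mol reaction energy in electronic energy between the separate, relaxed molecules of the two sides at M06-2X/6-31G(d)//B3LYP-D3(BJ)/def2-SVP in the gas phase. Next in line stands a 37.2 kcal/mol reaction energy in electronic energy between the separate, relaxed molecules of the two sides at PBE0-D3(BJ)/def2-SVP//B3LYP-D3(BJ)/def2-SVP in the gas phase. The list closes with a 31.8 kcal/mol reaction energy in electronic energy between the separate, relaxed molecules of the two sides at PBE0-D3(BJ)/def2-TZVP//B3LYP-D3(BJ)/def2-SVP in the gas phase. Outside that comparison, ωB97M-V/def2-TZVP, which benchmarks usually find more accurate, gives this step a reaction energy of +26.4 kcal/mol on the same geometries. ωB97M-V/def2-TZVP also gives this step a barrier of 52.2 kcal/mol, though it may overshoot there.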